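Exam question: in the reaction `CC[C:7]([C+](OC)[CH:2]=[CH2:4])=[CH2:1]>>CC[C:7]1=C(OC)[CH+:2][CH2:4][CH2:1]1`, which bonds change between the labelled atoms, and what sits at those atoms as drawn?

An ethyl group sits on C7, and a methoxy group sits on the unlabelled carbon next to it, which also carries the drawn positive charge. C2 bears one hydrogen, and C1 and C4 are methylene ends. The step drawn here, read from left to right, is a 4 pi electrocyclic ring closure of a pentadienyl cation.

The reactant `[CH2:4]=[CH:2][C+](OC)[C:7](=[CH2:1])CC` is an open chain of five carbons, running C1, C7, the methoxy-bearing carbon, C2, C4. Two double bonds are drawn in this chain, C7-C1 and C4-C2, one on either side of the cationic carbon. The ethyl group is a branch on the chain at C7, and the methoxy group is attached through its oxygen at the centre of the chain. Neither group sits on C1 or C4, the two chain ends.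

These two ends are the atoms that become bonded: C4-C1 forms. C7-C1 drops to a single bond, and C4-C2 drops to a single bond. No atom leaves and no hydrogen moves: C1 and C4 hold two hydrogens each in reactant and product alike.

The product `CC[C:7]1=C(OC)[CH+:2][CH2:4][CH2:1]1` contains a new ring of five carbons, closed by C4-C1. In this ring C1 and C4 are methylene groups, C7 bears the ethyl group and has a new double bond to the methoxy-bearing carbon, and C2 bears one hydrogen and the drawn positive charge.

Counted from the reactant at its lowest located minimum: electronic energies, gas phase, geometries from B3LYP-D3(BJ)/def2-SVP throughout. This step's barrier reads 14.7 kcal/mol at B3LYP-D3(BJ)/def2-SVP and 15.3 kcal/mol at ωB97M-V/def2-TZVP, a move by +0.6 kcal/mol. For that change the class's median is -2.1 kcal/mol over 188 steps computed alike; eight of ten lie between -4.1 kcal/mol and -0.4 kcal/mol; this step lies over the upper end of that span. In eight of ten or more of these steps the class's median, added to the barrier at B3LYP-D3(BJ)/def2-SVP, gave the barrier at ωB97M-V/def2-TZVP to within 2.0 kcal/mol: on a next step of the class computed alike allow for that much. On this step itself 14.7 kcal/mol with the median added gives 12.6 kcal/mol, 2.7 kcal/mol from the 15.3 kcal/mol at ωB97M-V/def2-TZVP: outside that allowance; with nothing added the two barriers lie 0.6 kcal/mol apart; this step is itself among the 188 steps counted.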